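Start with what sits on the reacting atoms in `c1ccc([CH:8]=[N+:6]=[N-:1])cc1.NC(=O)[CH:3]=[CH2:9]>>NC(=O)[C@H:3]1[C@H:8](c2ccccc2)[N:6]=[N:1][CH2:9]1`. C8 carries a phenyl ring and one hydrogen, and a double bond joins it to N6. N6 bears a formal plus charge and a double bond to N1, the end atom of the chain, which bears a formal minus charge. In the other partner, C3 carries the amide group and one hydrogen, and C9 is a methylene end with two hydrogens, double-bonded to C3.

What links to what? Read it off the product: C8 is bonded to C3, and N1 is bonded to C9. The carbon with the phenyl ring meets the carbon with the amide group, and the end nitrogen meets the methylene end. Which bonds change? Two bonds form in the same step, C8-C3 and N1-C9. C8-N6 drops to a single bond, and C3-C9 drops to a single bond. Between N1 and N6 a double bond is drawn on both sides of the arrow.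

How does the product look as drawn? Its ring has five atoms: C3, C8, N6, N1 and C9, in that order around it. The formal charges are gone. The phenyl ring stands on C8 and the amide group on C3, so the two groups sit on neighbouring ring atoms, and both carbons are stereocentres as drawn. Neither group has a labelled atom, and no bond inside them changes.

And the saddle point between the two sides? The calculation has the reacting atoms in a ring of five atoms there, with the amide carbonyl group s-cis to the reacting C3-C9 double bond. How high does it stand?

Each number in a solvent rests on single points at the gas-phase geometries, in electronic energy at B3LYP-D3(BJ)/def2-SVP, and is set against the gas phase; the barrier is counted from the complex of the two partners; up to 0.5 kcal/mol counts as about the same.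

For this step the calculation gives a barrier of 16.2 kcal/mol in the gas phase.

The conductor-like model lowers the barrier by 0.8 kcal/mol in acetonitrile and lowers it by 0.4 kcal/mol in toluene: the second counts as about the same as in the gas phase.

SMD lowers the barrier by 1.0 kcal/mol in acetonitrile and lowers it by 0.7 kcal/mol in toluene.

The conductor-like model and SMD lie within 0.5 kcal/mol of each other in the barrier, for each solvent.

By charge is meant the IAO charge.

The labelled atoms are C8 with its phenyl ring, the chain nitrogens N6 and N1, C3 with its amide group and the methylene end C9: C8-C3 and N1-C9 form, while C8-N6 and C3-C9 each drop to a single bond.

At the transition state the labelled atoms bear 0.24 e less charge, signs aside, than at the reactant end of the path.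

In every 100 steps computed alike whose labelled atoms bear over 0.10 e less charge, signs aside, at the transition state, acetonitrile in the conductor-like model lowers the barrier in 31, raises it in 32 and leaves it about the same in 37: this step belongs to the 31 with the lower barrier; in SMD acetonitrile lowers this step's barrier.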